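In the reaction `CC(C)Oc1cccc[c:3]1-[c:2]1[n:4][o:1][c:7](=O)[o:5]1>>CC(C)Oc1cccc[c:3]1[N:4]=[C:2]=[O:5].O=[C:7]=[O:1]`, which bonds have to be made and which have to be broken?

The step drawn here, read from left to right, is a loss of carbon dioxide from a dioxazolone to an isocyanate (the Lossen type).

C3-N4 forms; C3-C2, N4-O1 and C7-O5 break. To see where these bonds lie, take the reactant atom by atom. Its five-membered ring runs C2, N4, O1, C7, O5 and back to C2. C2 is joined to N4 and O5 in the ring, and outside the ring it carries the aryl group through C3. N4 carries no substituent: its neighbours are C2 and O1. O1 links N4 to C7. C7 is the carbonyl carbon of the ring: it is joined to O1 and O5 and carries an oxygen outside the ring, an atom that has no label.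

C3 is a carbon of the six-membered benzene ring. The ring carbon next to it carries the isopropoxy group, bound through its oxygen; no bond of that group changes. The other four ring carbons carry hydrogen.

Now follow the changes. N4-O1 and C7-O5 break inside the ring, which leaves two sets of atoms: C2, N4 and O5 in one, O1 and C7 in the other. C3-C2 breaks outside the ring and C3-N4 forms, which places the aryl group on nitrogen. In the isocyanate, N4 bears C3, C2 has N4 and O5 as its two neighbours, and C2-O5 rises to a double bond. In carbon dioxide, O1-C7 rises to a double bond, and C7 keeps the unlabelled oxygen as its second partner.

Counted from the reactant at its lowest located minimum; in this class one molecule passes through the saddle point; all at B3LYP-D3(BJ)/def2-SVP in the gas phase, the geometries and harmonic frequencies too. Added here is the change in zero-point energy, the energy that a molecule's vibrations keep even at absolute zero. This reaction's barrier: 39.0 kcal/mol in electronic energy, 35.9 kcal/mol with zero-point energy; the correction is -3.1 kcal/mol. Over 233 counted reactions of the class: a median of -3.2 kcal/mol, -3.3 kcal/mol to -3.0 kcal/mol for four in five. Among these reactions a correction of -3.2 kcal/mol brought the electronic barrier to the one with zero-point energy, within a margin of 0.2 kcal/mol, in at least four cases in five. Here: 35.8 kcal/mol with the median correction, 35.9 kcal/mol by the calculation: 0.1 kcal/mol apart, inside the margin.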